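`COC(=O)[N-:9]/[N+:1](C)=[N:8]/C.COC(=O)[CH:6]=[CH2:7]>>COC(=O)[N:9]1[N:1](C)[N:8](C)[C@H:6](C(=O)OC)[CH2:7]1`

`C/[N:8]=[N+:1](\C)[N-:9]C(=O)C(F)(F)F.COC(=O)[CH:6]=[CH2:7]>>COC(=O)[C@@H:6]1[N:8](C)[N:1](C)[N:9](C(=O)C(F)(F)F)[CH2:7]1`

The pair shown is made of two reactions of a single class: from left to right as drawn, a 1,3-dipolar cycloaddition of an azimine to an alkene each time.

Both reactions share their alkene and the nitrogen chain of their azimine. The alkene has a double bond between C6 and C7, with an ester group on C6 and a methylene end at C7. The azimine is the chain N8, N1, N9, with a methyl group on N8 and another on N1, a double bond between N8 and N1, a formal positive charge on N1 and a formal negative charge on N9. In each case the left-hand side holds these two separate molecules, and the right-hand side holds one molecule with a five-membered ring of N9, N1, N8, C6 and C7. The right-hand side has two bonds that the left-hand side lacks: N8-C6 forms and N9-C7 forms. As drawn, N8-N1 drops to a single bond, C6-C7 drops to a single bond, and the formal charges on N1 and N9 are gone.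

The one group that is changed stands on N9: a methoxycarbonyl group in the methoxycarbonyl member, a trifluoroacetyl group in the trifluoroacetyl member. On both sides its carbonyl carbon is bonded directly to N9, an atom whose bonds change. On the left-hand side N9 is the negatively charged end of the azimine; on the right-hand side it is the ring nitrogen joined to N1 and C7. N1 stands between N9 and N8, the atom of the other new bond.

The four reaction energies are electronic energies, computed for the gas phase; either member's reaction energy is a difference between the separate, relaxed molecules of the two sides: right-hand side less left-hand side; which member has the lower, that is the more negative, reaction energy is said only for differences above 1.0 kcal/mol; the four numbers rest on the structures optimised at B3LYP-D3(BJ)/def2-SVP.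

Taken at B3LYP-D3(BJ)/def2-SVP, the reaction energy is -41.9 kcal/mol in the methoxycarbonyl member's case and -43.7 kcal/mol in the trifluoroacetyl member's: a difference of 1.8 kcal/mol, and the trifluoroacetyl member lies lower.

At B3LYP-D3(BJ)/def2-TZVP, -31.9 kcal/mol is computed as the reaction energy of the methoxycarbonyl member, -32.2 kcal/mol as that of the trifluoroacetyl member; neither is named as the lower, since 0.3 kcal/mol is too close to call.

The difference, the trifluoroacetyl member's reaction energy less the methoxycarbonyl member's, is itself a reaction energy: that of a formal exchange, the trifluoroacetyl member's reaction run forwards and the methoxycarbonyl member's run backwards.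

Between B3LYP-D3(BJ)/def2-SVP and B3LYP-D3(BJ)/def2-TZVP the shifts in reaction energy are +10.0 kcal/mol for the methoxycarbonyl member, +11.5 kcal/mol for the trifluoroacetyl member; with its sign, the difference is -1.8 kcal/mol before and -0.3 kcal/mol after the change, 1.5 kcal/mol apart.

The count for this class covers 289 pairs built from 214 reactions: the median sizes are 10.1 kcal/mol for the shift of a reaction energy and 0.6 kcal/mol for the change of a difference; in eight pairs out of ten the change stays at 1.4 kcal/mol or less; a lower member can be named at B3LYP-D3(BJ)/def2-SVP in 224 pairs: at B3LYP-D3(BJ)/def2-TZVP the same member is lower in 201, the other in 1, and the call is too close in 22; this pair is part of that count.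

On a further pair from this class, estimate the difference at B3LYP-D3(BJ)/def2-TZVP by the one at B3LYP-D3(BJ)/def2-SVP; eight times out of ten the two lie within 1.4 kcal/mol; the lower member stays the lower in 201 of 224 pairs that can be ranked; single reaction energies are shifted at least twice as much, 10.1 kcal/mol against 0.6 kcal/mol in the median; agreement between the two settings is counted; the accuracy of either level is a separate matter.

This pair: a change of 1.5 kcal/mol in the difference, outside the 1.4 kcal/mol that covers eight pairs in ten; and a ranking is possible at B3LYP-D3(BJ)/def2-SVP (the trifluoroacetyl member lower) but not at B3LYP-D3(BJ)/def2-TZVP.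

How often such an estimate holds was counted on some computed cases of the class; for further cases it may hold less often.

With the geometries unchanged, a better level, ωB97M-V/def2-TZVP, gives reaction energies of -43.7 kcal/mol for the methoxycarbonyl member and -44.1 kcal/mol for the trifluoroacetyl member.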